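`N[CH:4](/C=C/O)[OH:5]`

Two bonds have to break here, C4-H4 and O5-H5, and one new bond, H5-H4, forms. The starting material `N[CH:4]([OH:5])/C=C/O` carries on C4 an amino group, a hydroxyl group through O5, the hydrogen H4 and a side chain that is an alkene ending in a second hydroxyl group. With labels it reads `N[CH:4](/C=C/O)[OH:5]`. H4 sits on carbon and H5 on the neighbouring oxygen, so the two hydrogens are separated by the C4-O5 link alone. When both leave as `[H][H]`, C4-O5 rises to a double bond, and what remains is the amide `NC(=O)/C=C/O`. The alkene and its hydroxyl group are drawn the same on both sides of the arrow.

At the saddle point the reacting atoms C4, O5, H5 and H4 form a ring of four atoms. The saddle point and the minima on both sides of it were optimised at B3LYP-D3(BJ)/def2-SVP in the gas phase; every other level is a single point on those structures.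

For somebody who wants to use such a number, the open questions are these. How high is the barrier for pushing out hydrogen through this ring? And how much does the answer depend on the level that is named beside it?

A word on conventions comes before any energy: what follows is electronic energy at B3LYP-D3(BJ)/def2-SVP in the gas phase wherever nothing else is named, with each barrier counted from the minimum at the reactant end of the path.

The dispersion term is taken alone to begin with: at B3LYP-D3(BJ)/def2-SVP, in electronic energy, the D3(BJ) dispersion term moves the barrier, counted from the minimum at the reactant end of the path, by 0.8 kcal/mol, which counts as about the same. Next comes the change of level to the first of the two triple-zeta single points: set against B3LYP-D3(BJ)/def2-SVP, M06-2X/def2-TZVP//B3LYP-D3(BJ)/def2-SVP raises the barrier, counted from the minimum at the reactant end of the path, by 9.5 kcal/mol, both in electronic energy in the gas phase. For the other one, set against B3LYP-D3(BJ)/def2-SVP, ωB97M-V/def2-TZVP//B3LYP-D3(BJ)/def2-SVP raises the barrier, counted from the minimum at the reactant end of the path, by 7.0 kcal/mol, both in electronic energy in the gas phase.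

Now the barriers themselves, in the same order of levels: with the saddle point and the minima on both sides kept as optimised at B3LYP-D3(BJ)/def2-SVP, the barrier in electronic energy above the minimum at the reactant end of the path in the gas phase comes to 60.0 kcal/mol at B3LYP-D3(BJ)/def2-SVP, 60.8 kcal/mol at B3LYP/def2-SVP, 69.4 kcal/mol at M06-2X/def2-TZVP and 67.0 kcal/mol at ωB97M-V/def2-TZVP.

What is left is the energy balance of the step, from the reactant minimum to the amide with its hydrogen molecule. At the geometry's own level the computed result is a -7.9 kcal/mol reaction energy in electronic energy between the minima at the two ends of the path at B3LYP-D3(BJ)/def2-SVP in the gas phase. Leaving out the dispersion term gives a -8.5 kcal/mol reaction energy in electronic energy between the minima at the two ends of the path at B3LYP/def2-SVP//B3LYP-D3(BJ)/def2-SVP in the gas phase. The first triple-zeta single point has a -1.9 kcal/mol reaction energy in electronic energy between the minima at the two ends of the path at M06-2X/def2-TZVP//B3LYP-D3(BJ)/def2-SVP in the gas phase. The calculation ends with a -2.6 kcal/mol reaction energy in electronic energy between the minima at the two ends of the path at ωB97M-V/def2-TZVP//B3LYP-D3(BJ)/def2-SVP in the gas phase.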